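Two bonds have to be made in `[CH:4]#[N+:7][NH-:5].CCC[C:1]1=[CH:8]CCC1>>CCC[C@@:1]12CCC[C@@H:8]1[CH:4]=[N:7][NH:5]2`: C4-C8 and N5-C1. No bond is drawn as breaking outright. C8-C1 drops to a single bond, and C4-N7 is drawn triple on the left and double on the right. The step drawn here, read from left to right, is a 1,3-dipolar cycloaddition of a nitrile imine to an alkene.

The structures show what each atom brings. In the three-atom partner, C4 carries one hydrogen and is joined to N7, which bears the formal positive charge, while N5 carries one hydrogen and the formal negative charge. In the other partner, C1 and C8 are the two alkene carbons of a five-membered carbon ring. C1 bears a propyl chain and C8 bears one hydrogen. The product keeps that carbon ring and has a new five-membered ring made up of C1, C8, C4, N7 and N5, with both formal charges gone. At the saddle point, the reacting atoms form a ring of five atoms.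

That saddle point and the minima on both sides were optimised at B3LYP-D3(BJ)/def2-SVP, and each of the other levels in this account is a single point on those geometries. How high is the barrier at the geometry's own level? What does each single point give for the same saddle point? What reaction energy belongs to each level? And how far does each barrier lie from the one at the geometry's own level?

The level is B3LYP-D3(BJ)/def2-SVP in the gas phase, the energies are given in electronic energy and a barrier is counted from the separated molecules, unless something else is named. On that footing, the calculation gives a 5.0 kcal/mol barrier above the separated molecules, in electronic energy at B3LYP-D3(BJ)/def2-SVP in the gas phase. The series of single points opens with a 10.8 kcal/mol barrier above the separated molecules, in electronic energy at B3LYP/6-31G(d)//B3LYP-D3(BJ)/def2-SVP in the gas phase. Next stands a 7.0 kcal/mol barrier above the separated molecules, in electronic energy at PBE0-D3(BJ)/def2-TZVP//B3LYP-D3(BJ)/def2-SVP in the gas phase. Then comes a 7.7 kcal/mol barrier above the separated molecules, in electronic energy at M06-2X/6-311+G(d,p)//B3LYP-D3(BJ)/def2-SVP in the gas phase. Two levels whose names begin with the same Greek letter remain. One of them returns a 10.5 kcal/mol barrier above the separated molecules, in electronic energy at ωB97X-D/def2-TZVP//B3LYP-D3(BJ)/def2-SVP in the gas phase. The other returns an 8.6 kcal/mol barrier above the separated molecules, in electronic energy at ωB97M-V/def2-TZVP//B3LYP-D3(BJ)/def2-SVP in the gas phase.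

Now the two ends of the path. For the geometry's own level, the step comes out with a -64.2 kcal/mol reaction energy between the separate, relaxed molecules of the two sides, in electronic energy at B3LYP-D3(BJ)/def2-SVP in the gas phase. The single points, taken in the same sequence, open with a -57.6 kcal/mol reaction energy between the separate, relaxed molecules of the two sides, in electronic energy at B3LYP/6-31G(d)//B3LYP-D3(BJ)/def2-SVP in the gas phase. Next stands a -67.8 kcal/mol reaction energy between the separate, relaxed molecules of the two sides, in electronic energy at PBE0-D3(BJ)/def2-TZVP//B3LYP-D3(BJ)/def2-SVP in the gas phase. Then comes a -69.7 kcal/mol reaction energy between the separate, relaxed molecules of the two sides, in electronic energy at M06-2X/6-311+G(d,p)//B3LYP-D3(BJ)/def2-SVP in the gas phase. The pair with the Greek letter returns a -66.6 kcal/mol reaction energy between the separate, relaxed molecules of the two sides, in electronic energy at ωB97X-D/def2-TZVP//B3LYP-D3(BJ)/def2-SVP in the gas phase. Its other member returns a -69.4 kcal/mol reaction energy between the separate, relaxed molecules of the two sides, in electronic energy at ωB97M-V/def2-TZVP//B3LYP-D3(BJ)/def2-SVP in the gas phase.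

That leaves the distance of each barrier from the geometry's own level, in the same sequence once more. To begin, set against B3LYP-D3(BJ)/def2-SVP, B3LYP/6-31G(d)//B3LYP-D3(BJ)/def2-SVP raises the barrier, counted from the separated molecules, by 5.8 kcal/mol; both barriers are in electronic energy in the gas phase. Next, set against B3LYP-D3(BJ)/def2-SVP, PBE0-D3(BJ)/def2-TZVP//B3LYP-D3(BJ)/def2-SVP raises the barrier, counted from the separated molecules, by 2.0 kcal/mol; both barriers are in electronic energy in the gas phase. Then, set against B3LYP-D3(BJ)/def2-SVP, M06-2X/6-311+G(d,p)//B3LYP-D3(BJ)/def2-SVP raises the barrier, counted from the separated molecules, by 2.7 kcal/mol; both barriers are in electronic energy in the gas phase. For the pair, set against B3LYP-D3(BJ)/def2-SVP, ωB97X-D/def2-TZVP//B3LYP-D3(BJ)/def2-SVP raises the barrier, counted from the separated molecules, by 5.5 kcal/mol; both barriers are in electronic energy in the gas phase. Finally, set against B3LYP-D3(BJ)/def2-SVP, ωB97M-V/def2-TZVP//B3LYP-D3(BJ)/def2-SVP raises the barrier, counted from the separated molecules, by 3.6 kcal/mol; both barriers are in electronic energy in the gas phase.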